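Start with the frontier orbitals of the two molecules in `[CH:2]#[N+:1][CH2-:5].C1COC([C:4]#[N:6])O1>>C1COC([C:4]2=[N:6][CH2:5][N:1]=[CH:2]2)O1`, where partner A is `[CH:2]#[N+:1][CH2-:5]`, which bears N1, C2 and C5, and partner B is `[N:6]#[C:4]C1OCCO1`, which bears C4 and N6. On partner A the calculation places the HOMO of partner A at -5.8 eV at B3LYP-D3(BJ)/def2-SVP and the LUMO of partner A at -0.5 eV at B3LYP-D3(BJ)/def2-SVP. Partner B has the HOMO of partner B at -8.1 eV at B3LYP-D3(BJ)/def2-SVP and the LUMO of partner B at 0.2 eV at B3LYP-D3(BJ)/def2-SVP. Set against each other, these levels pair up in two ways, and the gap from the HOMO of partner B to the LUMO of partner A at B3LYP-D3(BJ)/def2-SVP, 7.6 eV, is larger than the gap from the HOMO of partner A to the LUMO of partner B at B3LYP-D3(BJ)/def2-SVP, 5.9 eV. Does the charge at the saddle point go the way of that pairing? The structures come before that question.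

The step drawn here, read from left to right, is a 1,3-dipolar cycloaddition of a nitrile ylide to a nitrile.

Now the drawing. N1 stands between C2 and C5; C2 carries one hydrogen and C5 is a methylene end. Partner B offers its cyano group, with C4 triple-bonded to N6, and C4 is bonded to a ring carbon flanked by two oxygens. Two bonds have to form, C2-C4 and C5-N6, so a new ring closes through N1. C4-N6 drops to a double bond, and so does N1-C2. Nothing in the drawing breaks.

How long are the new bonds at the saddle point, how far has each come, and where on the path does that point stand? Charges are IAO charges and bond orders are Wiberg bond orders in the IAO basis, at B3LYP-D3(BJ)/def2-SVP. The optimised structure has C2-C4 at 2.17 Å and C5-N6 at 2.48 Å at the transition state. The same structure carries C2-C4 with a bond order of 0.30 and C5-N6 with a bond order of 0.20. For two of the bonds that change their computed order, it shows C4-N6 with a bond order of 2.60 and N1-C5, which is drawn single on both sides, with a bond order of 1.55. On average the two forming bonds stand at 23% of their change in bond order. Seen along the whole path, the saddle point is early, and the path runs in one stage.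

Back to the electrons: which partner gives them up as the two molecules meet? Partner A shows -0.23 e on C2 at the reactant end of the path and -0.12 e on C2 at the transition state. Its other end shows -0.27 e on C5 at the reactant end of the path and -0.16 e on C5 at the transition state. Partner B shows -0.22 e on N6 at the reactant end of the path and -0.31 e on N6 at the transition state.

Then the cost. How much energy goes into bending each partner into shape, and what comes back from their contact? Barriers are counted from the complex of the two partners; unless something else is named they are given in free energy (harmonic, 1 M), in the gas phase, at M06-2X/def2-TZVP//B3LYP-D3(BJ)/def2-SVP. For the bending and the contact, the 11.2 kcal/mol of electronic energy to distort partner A, the 6.9 kcal/mol of electronic energy to distort partner B and the electronic interaction energy of -15.7 kcal/mol between them add up to the barrier of 2.4 kcal/mol in electronic energy above the separated molecules at B3LYP-D3(BJ)/def2-SVP in the gas phase.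

How high is the step itself? The calculation gives a barrier in free energy (harmonic, 1 M) above the complex of the two partners at M06-2X/def2-TZVP//B3LYP-D3(BJ)/def2-SVP in the gas phase that comes to 13.0 kcal/mol. And where does it end? The path closes with a reaction energy of -49.5 kcal/mol in free energy (harmonic, 1 M) between the minima at the two ends of the path at M06-2X/def2-TZVP//B3LYP-D3(BJ)/def2-SVP in the gas phase.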